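Let us start with what stands on the board. The nucleophile is `CC[O-:1]`: an ethyl group on O1, and O1 carries the formal negative charge. Its partner is `CC(C)(C)[CH2:6][Br:8]`. Here C6 is a methylene carbon that holds Br8, and its only carbon neighbour is a quaternary carbon with three methyl groups. The whole change is `CC[O-:1].CC(C)(C)[CH2:6][Br:8]>>CC[O:1][CH2:6]C(C)(C)C.[Br-:8]`. One bond, O1-C6, forms; one bond, C6-Br8, breaks, and bromide departs with the charge that O1 brought in.

Now we ask: how high is the saddle point of this step? And when somebody says "the barrier", which number does that person mean? We fix a convention at this point: what follows is electronic energy at ωB97M-V/def2-TZVP on geometries from B3LYP-D3(BJ)/ma-def2-SVP (with p functions on hydrogen) in a conductor-like polarizable continuum model of acetonitrile wherever nothing else is named, with each barrier counted from the separated molecules; the geometries were optimised in that medium too.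

For the bare climb, the calculation gives a barrier in electronic energy above the separated molecules at ωB97M-V/def2-TZVP//B3LYP-D3(BJ)/ma-def2-SVP (with p functions on hydrogen) in a conductor-like polarizable continuum model of acetonitrile that comes to 10.5 kcal/mol. That is our reference line on the board.

We walk through the kinds of energy next. With the vibrational ground level included, going from electronic energy to electronic energy with zero-point energy at B3LYP-D3(BJ)/ma-def2-SVP (with p functions on hydrogen) in a conductor-like polarizable continuum model of acetonitrile moves the barrier, counted from the separated molecules, by 0.4 kcal/mol, which counts as about the same. One column further, going from electronic energy to enthalpy at B3LYP-D3(BJ)/ma-def2-SVP (with p functions on hydrogen) in a conductor-like polarizable continuum model of acetonitrile moves the barrier, counted from the separated molecules, by 0.6 kcal/mol, which counts as about the same. Then comes the free energy of activation. The free energy of activation is the free energy of the saddle point minus the free energy of the starting molecules. For this step we find a barrier in free energy (harmonic, 1 atm) above the separated molecules at ωB97M-V/def2-TZVP//B3LYP-D3(BJ)/ma-def2-SVP (with p functions on hydrogen) in a conductor-like polarizable continuum model of acetonitrile that comes to 21.2 kcal/mol. What happens when the low modes are treated differently? The computed answer is a barrier in free energy (low modes after Grimme, 1 atm) above the separated molecules at ωB97M-V/def2-TZVP//B3LYP-D3(BJ)/ma-def2-SVP (with p functions on hydrogen) in a conductor-like polarizable continuum model of acetonitrile that comes to 22.5 kcal/mol. And with the other standard state? With harmonic modes we write down a barrier in free energy (harmonic, 1 M) above the separated molecules at ωB97M-V/def2-TZVP//B3LYP-D3(BJ)/ma-def2-SVP (with p functions on hydrogen) in a conductor-like polarizable continuum model of acetonitrile that comes to 19.4 kcal/mol, and beside it, with the low modes handled after Grimme, a barrier in free energy (low modes after Grimme, 1 M) above the separated molecules at ωB97M-V/def2-TZVP//B3LYP-D3(BJ)/ma-def2-SVP (with p functions on hydrogen) in a conductor-like polarizable continuum model of acetonitrile that comes to 20.6 kcal/mol.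

Same saddle point, same geometries, other functionals: what does each one say? Side by side, with the saddle point and the minima on both sides kept as optimised at B3LYP-D3(BJ)/ma-def2-SVP (with p functions on hydrogen), the barrier in electronic energy above the separated molecules in a conductor-like polarizable continuum model of acetonitrile comes to 9.8 kcal/mol at B3LYP-D3(BJ)/ma-def2-SVP (with p functions on hydrogen), 11.1 kcal/mol at M06-2X/def2-TZVP, 9.9 kcal/mol at PBE0-D3(BJ)/def2-TZVP, 12.0 kcal/mol at ωB97X-D/def2-TZVP and 10.5 kcal/mol at ωB97M-V/def2-TZVP.

The medium is left. Two charged species stand in the equation, an anion on each side, and we ask what a continuum does to the climb. For the first medium, going from the gas phase to a conductor-like polarizable continuum model of dichloromethane at B3LYP-D3(BJ)/ma-def2-SVP (with p functions on hydrogen), both on the geometries optimised in a conductor-like polarizable continuum model of acetonitrile, in electronic energy, raises the barrier, counted from the separated molecules, by 20.3 kcal/mol. For the medium of our geometries, going from the gas phase to a conductor-like polarizable continuum model of acetonitrile at B3LYP-D3(BJ)/ma-def2-SVP (with p functions on hydrogen), both on the geometries optimised in a conductor-like polarizable continuum model of acetonitrile, in electronic energy, raises the barrier, counted from the separated molecules, by 22.4 kcal/mol. For the third, going from the gas phase to a conductor-like polarizable continuum model of water at B3LYP-D3(BJ)/ma-def2-SVP (with p functions on hydrogen), both on the geometries optimised in a conductor-like polarizable continuum model of acetonitrile, in electronic energy, raises the barrier, counted from the separated molecules, by 22.8 kcal/mol.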